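`C1NCCC(C1)C[N:4](Cc1cscc1)C.CNC(=O)[CH2:6][Cl:3]`

How high is the barrier for N4 to take C6 away from Cl3? I write the reaction down before anything else: `C1NCCC(C1)C[N:4](Cc1cscc1)C.CNC(=O)[CH2:6][Cl:3]>>CNC(=O)[CH2:6][N@@+:4](C)(Cc1ccsc1)CC1CCNCC1.[Cl-:3]`. In kind, the step is an SN2 attack on an alkyl halide by a tertiary amine.

Now I read the structures. The substrate has N4 at its centre. N4 bears three carbon groups: a methyl group, a methylene carrying a thiophene ring, and a methylene carrying a six-membered ring. That six-membered ring holds a second nitrogen with a hydrogen on it, and the drawn reaction leaves this nitrogen alone. The chloroacetamide has C6 at its centre. C6 bears Cl3, two hydrogens and a carbonyl carbon. That carbonyl belongs to an amide whose nitrogen carries a methyl group. On the right side N4 bears four carbon groups and a formal positive charge. Cl3 stands alone as chloride. So I count one bond that forms, N4-C6, and one that breaks, C6-Cl3. No other connection changes.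

That gives me my questions. Do N4, C6 and Cl3 stand in a line at the transition state? How long are the two bonds there? Which partner gives up charge?

I take the line now. The calculation finds an angle N4-C6-Cl3 of 169° at the saddle point. On to the distances. The saddle point shows lengths of 2.04 Å for N4-C6 and 2.32 Å for C6-Cl3 in the transition structure. I need reference lengths to judge those. I set beside them C6-Cl3 at 1.79 Å in the path's first minimum and N4-C6 at 1.51 Å in the path's last minimum.

Lengths alone leave me short of a measure of bonding. For that, Wiberg bond orders and charges are those of GFN2-xTB. How much bond does each pair of atoms have? The optimised structure shows N4-C6 with a bond order of 0.36 at the saddle point and C6-Cl3 with a bond order of 0.50. Now the charge. The substrate has given up charge at the saddle point. The chloroacetamide has taken up charge at the transition state.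

Only the height remains, and I am ready for it. Counting starts at the partners' complex, with gas-phase free energy (Grimme's treatment of low modes, 298 K, 1 atm), unless noted. OrbMol v2 (a neural network potential) produced energies and coordinates. I commit to the answer to my opening question: this step carries a 33.6 kcal/mol barrier. The barrier is that of a single starting conformer. The potential approximates ωB97M-V in def2-TZVPD.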